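`O=[S:2]1(=O)[CH2:9][CH:5]=[CH:6][CH:4]=[C:10](c2c(F)c(F)c(F)c(F)c2F)[CH2:3]1`

The bonds to be broken are C9-S2 and C3-S2, in the reaction `O=[S:2]1(=O)[CH2:9][CH:5]=[CH:6][CH:4]=[C:10](c2c(F)c(F)c(F)c(F)c2F)[CH2:3]1>>O=[S:2]=O.Fc1c(F)c(F)c([C:10](/[CH:4]=[CH:6]\[CH:5]=[CH2:9])=[CH2:3])c(F)c1F`. As drawn, from left to right, this step is a cheletropic loss of sulfur dioxide from a 2,7-dihydrothiepine 1,1-dioxide to a hexa-1,3,5-triene whose middle double bond is cis along the chain. The reactant holds a ring of seven atoms, six carbons and one sulfur. S2 has four neighbours: two oxygens, each joined to it by a double bond, and the two ring carbons C9 and C3. Both of these carbons are methylene groups, and neither carries a substituent beyond its two hydrogens. From C9 the ring runs through C5, C6, C4 and C10 to C3; C5-C6 and C4-C10 are drawn as double bonds, with C6-C4 as the single bond between them. C5, C6 and C4 each carry one hydrogen. C10 carries no hydrogen; its substituent is a pentafluorophenyl group, a benzene ring joined to C10 through one carbon and bearing a fluorine atom on each of the other five. The product side consists of two separate molecules. One is sulfur dioxide, in which S2 has the two oxygens as its only neighbours. The other is an open chain of six carbons with C9 and C3 at its two ends. Loss of both bonds at S2 opens the ring. C9-C5 rises to a double bond, as do C6-C4 and C10-C3. C5-C6 drops to a single bond, and C4-C10 does the same. By reaction energy is meant the difference between the separate, relaxed molecules of the two sides; all energies are electronic energies in the gas phase; both levels are run on one set of geometries, from B3LYP-D3(BJ)/def2-SVP. The reaction energy of this step is 15.0 kcal/mol at B3LYP-D3(BJ)/def2-SVP, 17.7 kcal/mol at B3LYP-D3(BJ)/def2-TZVP; the shift is +2.7 kcal/mol. In this class, with 137 steps counted, the median shift is +3.2 kcal/mol and eight of ten fall between +1.7 kcal/mol and +3.9 kcal/mol; among those counted, this step lies inside that span. As to a further step of the class, the estimate of the reaction energy at B3LYP-D3(BJ)/def2-TZVP is the value at B3LYP-D3(BJ)/def2-SVP plus 3.2 kcal/mol; 1.5 kcal/mol is the margin, that span's farthest reach from its median; it is the shift's spread that the margin measures: how near either level comes to the true value is another matter. Worked on this step, 15.0 kcal/mol plus 3.2 kcal/mol makes 18.2 kcal/mol; the value computed at B3LYP-D3(BJ)/def2-TZVP is 17.7 kcal/mol, a gap of 0.5 kcal/mol, inside the margin; if the 3.2 kcal/mol is left out, the gap comes to 2.7 kcal/mol.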